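The cyclopropyl member is `C1CC1C[C:7](=[O:4])[CH2:8][SiH3:9]>>C1CC1C[C:7]([O:4][SiH3:9])=[CH2:8]`, and the (methoxycarbonyl)methyl member is `COC(=O)CC[C:7](=[O:4])[CH2:8][SiH3:9]>>COC(=O)CC[C:7]([O:4][SiH3:9])=[CH2:8]`.

One class holds both reactions shown: taken from left to right as drawn, either one is a 1,3-shift of a silyl group from carbon to oxygen.

One group separates the two structures: the cyclopropyl member has a cyclopropyl group at the position where the (methoxycarbonyl)methyl member has a (methoxycarbonyl)methyl group. On the left-hand side of each reaction stands a ketone bearing a silyl group: C7 is the carbonyl carbon, double-bonded to O4 and single-bonded to the methylene carbon C8, and C8 carries the silicon atom Si9. On the right-hand side of each stands a silyl enol ether: Si9 is bonded to O4, and C8 is a methylene end double-bonded to C7. Read from left to right, both members differ between their two sides in the same bonds. The Si9-O4 bond forms, and the Si9-C8 bond is lost. C7-O4 drops to a single bond, and C8-C7 rises to a double bond. The varied group is part of none of these bonds. On both sides of both members, C7 carries an unlabelled methylene carbon, and the varied group is attached to that carbon. The group sits neither on an atom whose bonds change nor next to one: one carbon stands between it and C7.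

The same structures, optimised at B3LYP-D3(BJ)/def2-SVP, are used for both kinds of energy, and the harmonic frequencies come from that level; neither the level nor the medium changes: each number is a reaction energy at B3LYP-D3(BJ)/def2-SVP in the gas phase; lower means more negative or less positive, and a lower member is named only where the two differ by more than 1.0 kcal/mol; either member's reaction energy is a difference between the reactant and the product, each at its lowest located minimum: right-hand side less left-hand side; zero-point correction means adding, for each molecule, the energy that its harmonic vibrations keep at absolute zero.

In electronic energy the reaction energy of the cyclopropyl member is -5.2 kcal/mol and that of the (methoxycarbonyl)methyl member -3.9 kcal/mol, so that the cyclopropyl member lies 1.3 kcal/mol lower.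

In the zero-point-corrected energy the cyclopropyl member shows a reaction energy of -4.6 kcal/mol, the (methoxycarbonyl)methyl member one of -3.1 kcal/mol; the difference comes to 1.5 kcal/mol, and the lower value belongs to the cyclopropyl member.

Subtracting the cyclopropyl member's reaction energy from the (methoxycarbonyl)methyl member's gives the energy of a formal exchange: the (methoxycarbonyl)methyl member's reaction forwards, the cyclopropyl member's backwards.

From electronic energy to the zero-point-corrected energy, +0.6 kcal/mol is the shift of the cyclopropyl member's reaction energy and +0.8 kcal/mol that of the (methoxycarbonyl)methyl member's; the difference between the two changes by 0.2 kcal/mol, from +1.3 kcal/mol to +1.5 kcal/mol.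

From 185 reactions of this class 196 pairs were formed and counted: a reaction energy shifts by 0.2 kcal/mol in the median, a difference by 0.2 kcal/mol (sizes only); eight in ten differences change by 0.4 kcal/mol at most; ranking is possible in electronic energy for 145 pairs: in the zero-point-corrected energy the ranking comes out the same in 143, opposite in none, too close to call in 2; this pair is part of that count.

For one more pair from the class, the difference in electronic energy serves as the estimate in the zero-point-corrected energy, to within 0.4 kcal/mol eight times out of ten; the ranking is kept in 143 of 145 ranked pairs; here the difference is no steadier than a single reaction energy, whose median shift is 0.2 kcal/mol against 0.2 kcal/mol; the accuracy of the harmonic treatment is not what these counts test.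

In this pair the difference changes by 0.2 kcal/mol, within the rule's 0.4 kcal/mol; and the cyclopropyl member keeps the lower reaction energy from electronic energy to the zero-point-corrected energy.

How often such an estimate holds was counted on some computed cases of the class; for further cases it may hold less often.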